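`COC(=O)[C:9]1=[C:1](c2c(F)c(F)c(F)c(F)c2F)[N:8](C)[C:5](=[O:3])[C:10]1=[O:7]>>COC(=O)[C:9](/[C:1](c1c(F)c(F)c(F)c(F)c1F)=[N:8]/C)=[C:10]=[O:7].[C-:5]#[O+:3]`

`COC(=O)[C:9]1=[C:1](c2ccccc2F)[N:8](C)[C:5](=[O:3])[C:10]1=[O:7]>>COC(=O)[C:9](/[C:1](c1ccccc1F)=[N:8]/C)=[C:10]=[O:7].[C-:5]#[O+:3]`

The two reactions shown share their class: either one, taken from left to right as drawn, is a loss of carbon monoxide from a pyrrole-2,3-dione to an imidoylketene.

The single change between the two structures is the aryl group on C1: pentafluorophenyl in the pentafluorophenyl member, 2-fluorophenyl in the 2-fluorophenyl member. Four ring positions that carry hydrogen in the 2-fluorophenyl member carry fluorine in the pentafluorophenyl member. On the left-hand side of each reaction stands one molecule, a five-membered ring with one nitrogen and two neighbouring carbonyl groups. On the right-hand side stand two molecules: an open chain ending in a ketene, and carbon monoxide. In both members, N8-C5 and C5-C10 are gone, and the ring is open. C5 and O3 make up the carbon monoxide: C5-O3, drawn double on the left-hand side, is drawn triple on the right-hand side, with a formal minus charge on C5 and a formal plus charge on O3. N8-C1 rises to a double bond, which gives an imine. C10-C9 rises to a double bond, and C9-C1 drops to a single bond; C9, C10 and O7 make up the ketene. The aryl group sits on C1 on both sides, directly on an atom whose bonds change: on a ring atom on the left-hand side, on the imine carbon on the right-hand side. The fluorine atoms sit further off, on the aryl ring, on no atom whose bonds change.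

Lower means more negative or less positive, and a lower member is named only where the two differ by more than 1.0 kcal/mol; for both members the reaction energy is taken between the separate, relaxed molecules of the two sides, right-hand side less left-hand side; the four reaction energies are computed at B3LYP-D3(BJ)/def2-SVP for the gas phase; reactants and products keep the structures optimised at B3LYP-D3(BJ)/def2-SVP, where their harmonic frequencies are computed as well; in the free energies the temperature is 298.15 K and each molecule is an ideal gas at 1 atm; both reactions split one molecule into two; the entropy gained with the new free motion enters only the free energy, with a minus sign.

The pentafluorophenyl member has a reaction energy of 37.2 kcal/mol in electronic energy, the 2-fluorophenyl member one of 39.1 kcal/mol: the pentafluorophenyl member is lower in reaction energy by 1.9 kcal/mol.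

The reaction energies in free energy are 20.8 kcal/mol (the pentafluorophenyl member) and 22.8 kcal/mol (the 2-fluorophenyl member): the pentafluorophenyl member is lower in reaction energy by 2.0 kcal/mol.

Run the 2-fluorophenyl member's reaction forwards and the pentafluorophenyl member's backwards, on paper: the energy of that exchange is the 2-fluorophenyl member's reaction energy less the pentafluorophenyl member's.

Between electronic energy and free energy the shifts in reaction energy are -16.4 kcal/mol for the pentafluorophenyl member, -16.3 kcal/mol for the 2-fluorophenyl member; the difference between the two changes by 0.1 kcal/mol, from +1.9 kcal/mol to +2.0 kcal/mol.

For this class the count runs over 202 pairs, which draw on 139 reactions: a reaction energy shifts by 16.5 kcal/mol in the median, a difference by 0.4 kcal/mol (sizes only); eight in ten differences change by 0.8 kcal/mol at most; of 150 pairs with a lower member in electronic energy, that member is still the lower in free energy in 144, the other one in none, and the call is too close in 6; this pair is part of that count.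

For a pair of the class that was not counted, no correction is applied: the difference in electronic energy is taken over in free energy, and eight times out of ten that misses by 0.8 kcal/mol or less; in 144 of the 150 ranked pairs the lower member stays the same; one reaction energy alone shifts by 16.5 kcal/mol in the median, at least double the 0.4 kcal/mol of a difference; what is measured is the change of the kind of energy, not the error of the harmonic treatment.

The rule, applied to this pair, misses by 0.1 kcal/mol, within the 0.8 kcal/mol allowed; the pentafluorophenyl member stays the lower member, in electronic energy and in free energy.

How often such an estimate holds was counted on some computed cases of the class; for further cases it may hold less often.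

The electronic reaction energies are better taken from ωB97M-V/def2-TZVP, which on the same geometries gives +26.2 kcal/mol for the pentafluorophenyl member and +28.4 kcal/mol for the 2-fluorophenyl member.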